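What changes, bond by bond, in the step `CC(C)(C)[C@H:3]1[C:7](C)=[CH:6][O:2]1>>CC(C)(C)/[CH:3]=[C:7](/C)[CH:6]=[O:2]`, and how high is its barrier? A tert-butyl group and a hydrogen sit on C3, a methyl group sits on C7, and a hydrogen sits on C6, while O2 carries nothing beyond its two ring bonds. As drawn, from left to right, this step is a four-electron ring opening of a 2H-oxete. The reactant `C[C:7]1=[CH:6][O:2][C@H:3]1C(C)(C)C` holds a four-membered ring of three carbons and one oxygen, with one carbon-carbon double bond inside the ring. Around that ring, O2 links C3 to C6, C6 is joined to C7 by the double bond, and C7 is joined to C3 by a single bond. C3 is the one saturated ring carbon and the one stereocentre drawn.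

Four bonds change between these atoms. O2-C3 breaks, and with it the ring opens. The other three bonds stay in place and change their order: O2-C6 rises to a double bond, C7-C3 rises to a double bond, and C6-C7 drops to a single bond. No bond to a hydrogen, to the methyl group or to the tert-butyl group is made or lost in this step. These groups stay on the atoms that bear them in the reactant. The product `C/[C:7]([CH:6]=[O:2])=[CH:3]/C(C)(C)C` is an open-chain unsaturated aldehyde: the aldehyde group now lies at C6, and the new carbon-carbon double bond joins C7 to C3, drawn with the methyl group and the tert-butyl group on opposite sides.

Barriers from the reactant at its lowest located minimum, in electronic energy, in the gas phase, on geometries optimised at B3LYP-D3(BJ)/def2-SVP. This step's barrier is 30.1 kcal/mol at B3LYP/def2-SVP and 29.6 kcal/mol at B3LYP-D3(BJ)/def2-SVP: it moves by -0.5 kcal/mol. For that change the class's median is -0.5 kcal/mol over 206 steps computed alike; eight of ten lie between -0.9 kcal/mol and 0.0 kcal/mol; this step lies inside that span. Between B3LYP/def2-SVP and B3LYP-D3(BJ)/def2-SVP the class's median move is small, -0.5 kcal/mol: on a next step of this class computed alike it is the allowance that counts: 0.5 kcal/mol around the barrier at B3LYP/def2-SVP with the median added, as in eight of ten or more of these steps. For this step the sum is 29.6 kcal/mol and the barrier at B3LYP-D3(BJ)/def2-SVP 29.6 kcal/mol: 0.0 kcal/mol apart, within the allowance.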